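`C[C:6]([CH:1]=[CH2:7])=[CH2:3].C[N:2]=[O:8]>>C[C:6]1=[CH:1][CH2:7][N:2](C)[O:8][CH2:3]1`

`CC(=O)[C:6]([CH:1]=[CH2:7])=[CH2:3].C[N:2]=[O:8]>>CC(=O)[C:6]1=[CH:1][CH2:7][N:2](C)[O:8][CH2:3]1`

One class holds both reactions shown: taken from left to right as drawn, either one is a hetero-Diels-Alder reaction of a diene with a heterodienophile.

The methyl member and the acetyl member have the same partner on the left-hand side: nitrosomethane, with its nitrogen-oxygen double bond N2-O8. Beside it stands a diene whose four chain carbons run C3, C6, C1, C7. The left-hand side of each reaction holds these two separate molecules; the right-hand side holds one molecule, built around a six-membered ring of C6, C1, C7, N2, O8 and C3. In both reactions, C7-N2 forms and C3-O8 forms, and these two new bonds close the ring. N2-O8 drops to a single bond, C7-C1 drops to a single bond, and C6-C3 drops to a single bond, while C1-C6 rises to a double bond. No pair of atoms bonded on the left-hand side comes apart on the right-hand side.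

The one changed group stands on C6, on both sides: a methyl group in the methyl member, an acetyl group in the acetyl member. This is separate from the methyl group on N2, which both reactions share. C6 is an atom whose bonds change: it belongs to C6-C3 and to C1-C6. Neither new bond ends on C6: C3 of C3-O8 is its direct neighbour, and C7 of C7-N2 lies two bonds off, through C1.

In the solvent model no structure is relaxed again: reactants and products stand as optimised in the gas phase; both reaction energies are defined alike: the difference between the separate, relaxed molecules of the two sides, with the left-hand side subtracted; reaction energies are ranked with their signs, the more negative being the lower, and not ranked at 1.0 kcal/mol or less apart; what is compared throughout is the electronic reaction energy at B3LYP-D3(BJ)/def2-SVP.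

In the gas phase, -37.2 kcal/mol is computed as the reaction energy of the methyl member, -41.6 kcal/mol as that of the acetyl member: the acetyl member is lower in reaction energy by 4.4 kcal/mol.

For the reaction energy in a conductor-like polarizable continuum model of toluene the calculation returns -36.4 kcal/mol for the methyl member and -41.1 kcal/mol for the acetyl member, so that the acetyl member lies 4.7 kcal/mol lower.

The difference, the acetyl member's reaction energy less the methyl member's, is what a formal exchange would cost or give: the acetyl member's reaction forwards together with the methyl member's backwards.

Between the gas phase and the conductor-like model of toluene the shifts in reaction energy are +0.8 kcal/mol for the methyl member, +0.5 kcal/mol for the acetyl member; with its sign, the difference is -4.4 kcal/mol before and -4.7 kcal/mol after the change, 0.3 kcal/mol apart.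

The count for this class covers 479 pairs built from 470 reactions: the median sizes are 1.1 kcal/mol for the shift of a reaction energy and 0.3 kcal/mol for the change of a difference; in eight pairs out of ten the change stays at 0.7 kcal/mol or less; 337 pairs can be ranked in the gas phase, and in the conductor-like model of toluene the ranking is unchanged in 324, reversed in none and lost, as too close, in 13; that count includes this pair.

Given a further pair from this class, the difference in the gas phase is kept as the estimate in the conductor-like model of toluene, with 0.7 kcal/mol either way covering eight cases out of ten; the ranking is kept in 324 of 337 ranked pairs; one reaction energy alone shifts by 1.1 kcal/mol in the median, at least double the 0.3 kcal/mol of a difference; the accuracy of the continuum model is not what these counts test.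

In this pair the difference changes by 0.3 kcal/mol, within the rule's 0.7 kcal/mol; the ranking is the same both times: the acetyl member lies lower in the gas phase and in the conductor-like model of toluene.

How often such an estimate holds was counted on some computed cases of the class; for further cases it may hold less often.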